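`C[N-:4][N+:8]#[C:7]c1ccc(Cl)cc1.C[N:1]=[CH2:6]`

Start with what stays the same in both reactions. You have the same small partner, `[CH2:6]=[N:1]C`, with its double bond between N1 and C6, and the same three-atom chain in the other molecule: a methylated N4, joined to N8, which is joined by a triple bond to C7. Here is the 4-chlorophenyl member as drawn: `C[N-:4][N+:8]#[C:7]c1ccc(Cl)cc1.C[N:1]=[CH2:6]>>C[N:4]1[N:8]=[C:7](c2ccc(Cl)cc2)[N:1](C)[CH2:6]1`. What can you read off it? Two bonds form, C7-N1 and N4-C6, and a ring of five atoms closes.

What changes? Only the group on C7. In the other member, `C[N-:4][N+:8]#[C:7]c1ccccc1F`, a 2-fluorophenyl group stands in place of the 4-chlorophenyl group. Where does that group sit? Directly on C7, an atom that gains a bond. The halogen stands out on the benzene ring: next to the point of attachment in the 2-fluorophenyl group, opposite it in the 4-chlorophenyl group.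

That leaves you with two open questions. Does the barrier move when you swap the group? And what happens at the transition state?

Energies come in now, and you need their convention: unless something else is named, barriers are counted from the separated molecules and given in electronic energy, in the gas phase, at ωB97M-V/def2-TZVP//B3LYP-D3(BJ)/def2-SVP. So what does the swap do? From the 2-fluorophenyl member to the 4-chlorophenyl member the barrier in electronic energy above the separated molecules at ωB97M-V/def2-TZVP//B3LYP-D3(BJ)/def2-SVP in the gas phase goes up by 2.0 kcal/mol, from 1.1 kcal/mol to 3.1 kcal/mol.

Now look at each member's transition state, where the reacting atoms form a ring of five. You will need two terms here: bond orders are Wiberg bond orders in the IAO basis and charges are IAO charges, at B3LYP-D3(BJ)/def2-SVP. The group stands on C7. The bond to ask about is C7-N1, the one that forms on that atom, and then N4-C6 at the other end of the new ring. How far has each come in the two members, and what charge sits on C7, N4, N1 and C6? The two members are about the same in the share of its change in bond order that C7-N1 has made, the share of its change in bond order that N4-C6 has made, the charge on C7, the charge on N4, the charge on N1 and the charge on C6, all at the transition state. And where on the path do these saddle points stand? The transition state is early in both members.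

Where does the step end? The 4-chlorophenyl product is `C[N:4]1[CH2:6][N:1](C)[C:7](c2ccc(Cl)cc2)=[N:8]1`, with N8 and C7 now joined by a double bond, and N1 and C6 by a single bond. For the whole step, the reaction energy in electronic energy between the separate, relaxed molecules of the two sides at ωB97M-V/def2-TZVP//B3LYP-D3(BJ)/def2-SVP in the gas phase for the 4-chlorophenyl member, -66.8 kcal/mol, is higher than that for the 2-fluorophenyl member, -68.7 kcal/mol.

And what do the barriers look like at the level used for the geometries? The barrier in electronic energy above the separated molecules at B3LYP-D3(BJ)/def2-SVP in the gas phase for the 2-fluorophenyl member, -2.4 kcal/mol, and that for the 4-chlorophenyl member, -1.8 kcal/mol, are about the same.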